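What sits on the reacting atoms can be read before anything is computed. The drawing is `Clc1ccc([C:9]#[N+:1][S-:2])cc1.Cl[C:7]#[CH:3]>>Clc1ccc(-[c:9]2[n:1][s:2][c:7](Cl)[cH:3]2)cc1`. C9 bears the chlorophenyl ring and is bonded to N1, and N1 is bonded to the terminal sulfur S2. On the other partner, C7 bears chlorine and C3 bears hydrogen. As drawn, from left to right, this step is a 1,3-dipolar cycloaddition of a nitrile sulfide to an alkyne. What has to change? Two bonds form, C9-C3 and S2-C7. The product holds a five-membered ring of three carbon atoms, one nitrogen and one sulfur.

What could be foreseen from the structures alone? The forecaster reasoned that the chlorophenyl group should stabilise the reactant and raise the barrier. It expected the new sulfur-carbon bond to be weak, and that should weigh on the barrier too. The forecaster reasoned that a fragile high-energy dipole should give up energy on closing to an aromatic ring.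

To test any of this, one has to know what is being counted. Barriers are counted from the separated molecules; unless something else is named they are given in electronic energy, in the gas phase, at ωB97M-V/def2-TZVP//B3LYP-D3(BJ)/def2-SVP. So how high is the climb? The calculation places it at a barrier of 12.3 kcal/mol in electronic energy above the separated molecules at ωB97M-V/def2-TZVP//B3LYP-D3(BJ)/def2-SVP in the gas phase. The blind forecast of 14.0 kcal/mol for the barrier in electronic energy above the separated molecules at ωB97M-V/def2-TZVP//B3LYP-D3(BJ)/def2-SVP in the gas phase came out 1.7 kcal/mol too high, which counts as a hit.

Is bare electronic energy the kind to quote, though? Zero-point energy brings a barrier of 12.5 kcal/mol in electronic energy with zero-point energy above the separated molecules at ωB97M-V/def2-TZVP//B3LYP-D3(BJ)/def2-SVP in the gas phase. Enthalpy stands at a barrier of 12.2 kcal/mol in enthalpy above the separated molecules at ωB97M-V/def2-TZVP//B3LYP-D3(BJ)/def2-SVP in the gas phase. Free energy is the next thing to ask for, and the harmonic treatment gives a barrier of 22.7 kcal/mol in free energy (harmonic, 1 atm) above the separated molecules at ωB97M-V/def2-TZVP//B3LYP-D3(BJ)/def2-SVP in the gas phase. Can soft vibrations be trusted in that count? The treatment of low modes after Grimme gives each vibration an entropy between that of a harmonic oscillator and that of a free rotor, the softer the vibration the closer to the rotor, while zero-point energy and enthalpy stay harmonic. That treatment yields a barrier of 23.3 kcal/mol in free energy (low modes after Grimme, 1 atm) above the separated molecules at ωB97M-V/def2-TZVP//B3LYP-D3(BJ)/def2-SVP in the gas phase. And the standard state? A change of it brings a barrier of 20.8 kcal/mol in free energy (harmonic, 1 M) above the separated molecules at ωB97M-V/def2-TZVP//B3LYP-D3(BJ)/def2-SVP in the gas phase and, with the low modes treated, a barrier of 21.4 kcal/mol in free energy (low modes after Grimme, 1 M) above the separated molecules at ωB97M-V/def2-TZVP//B3LYP-D3(BJ)/def2-SVP in the gas phase.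

Is the separated pair the proper zero at all? The two partners also form a complex, and that minimum offers a second starting point. The calculation assigns it a barrier of 16.2 kcal/mol in electronic energy above the complex of the two partners at ωB97M-V/def2-TZVP//B3LYP-D3(BJ)/def2-SVP in the gas phase. With the low modes treated, this zero carries a barrier of 17.4 kcal/mol in free energy (low modes after Grimme, 1 atm) above the complex of the two partners at ωB97M-V/def2-TZVP//B3LYP-D3(BJ)/def2-SVP in the gas phase.

Where does the step lead? The path ends with a reaction energy of -87.4 kcal/mol in electronic energy between the minima at the two ends of the path at ωB97M-V/def2-TZVP//B3LYP-D3(BJ)/def2-SVP in the gas phase. The geometry level gives a reaction energy of -79.0 kcal/mol in electronic energy between the minima at the two ends of the path at B3LYP-D3(BJ)/def2-SVP in the gas phase. The relaxed molecules show a reaction energy of -91.3 kcal/mol in electronic energy between the separate, relaxed molecules of the two sides at ωB97M-V/def2-TZVP//B3LYP-D3(BJ)/def2-SVP in the gas phase. For the energy of the whole step, the blind forecast of -65.0 kcal/mol for the reaction energy in electronic energy between the separate, relaxed molecules of the two sides at ωB97M-V/def2-TZVP//B3LYP-D3(BJ)/def2-SVP in the gas phase came out 26.3 kcal/mol too high.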